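Two bonds have to be made in `[CH2:4]=[N+:3]=[N-:8].COC(=O)c1ccc([C:9]#[CH:1])cc1>>COC(=O)c1ccc([C:9]2=[CH:1][CH2:4][N:3]=[N:8]2)cc1`: C4-C1 forms between the diazo carbon and the alkyne carbon that bears hydrogen, and N8-C9 forms between the terminal nitrogen of the dipole and the alkyne carbon that bears the benzene ring. None has to be broken outright: C4-N3 drops to a single bond, and C1-C9 drops to a double bond. One partner is diazomethane, the parent diazo compound. Its C4 is a methylene carbon with two hydrogens and no other group, joined to the central nitrogen N3, which carries a formal positive charge, while the terminal nitrogen N8 carries a formal negative charge. The other partner is a terminal alkyne. Its C1 carries one hydrogen, and C9 is bonded directly to a benzene ring. At the ring position opposite C9 sits a methyl ester group, attached through its carbonyl carbon. The product contains a new five-membered ring that holds both nitrogens, now without formal charge. In that ring C4 has two hydrogens, C1 has one hydrogen, N3 and N8 have none, and C9 bears the benzene ring.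

The numbers of 48 reactions of our own computing, each, as drawn, a 1,3-dipolar cycloaddition of a diazo compound to an alkyne, stand together on a card (a summary in numbers, counted over reactions of one class) of this reaction's class; they all pair a diazo compound with a terminal alkyne; for each the path counted is the one that bonds the substituted carbon of the alkyne to the nitrogen end of the dipole. The card's members are told apart by the group on the diazo carbon and the group on the triple bond; no other drawn feature differs among them. Measured from the separated molecules, every barrier here is an electronic energy at ωB97M-V/def2-TZVP//B3LYP-D3(BJ)/def2-SVP in the gas phase. With 15.1 kcal/mol as their median, eight of ten of the card's barriers fall between 11.1 kcal/mol and 18.4 kcal/mol. For a member left out, the estimate by the others' median lies 2.2 kcal/mol from its calculated barrier on the mean; it comes within two kcal/mol for 44% of the members. For this reaction the estimate, the median of the other members, is 15.1 kcal/mol. For this reaction the calculation gives a barrier of 15.9 kcal/mol. Held against the range that eight in ten of the card's barriers fill, this barrier lies inside it. The estimate stands 0.8 kcal/mol too low, which is smaller than the 2.2 kcal/mol that the card errs by on the mean. At the saddle point, C4-C1: between 2.15 Å and 2.25 Å in eight of ten of the card's reactions, 2.21 Å by the card's estimate, 2.15 Å in the calculation; N8-C9: between 2.30 Å and 2.54 Å in eight of ten of the card's reactions, 2.38 Å by the card's estimate, 2.56 Å in the calculation.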